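Bonds to make and bonds to change, read off the labels: `CC[C:3](C)=[N+:1]=[N-:9].C[CH:2]=[CH2:7]>>CC[C@:3]1(C)[N:1]=[N:9][CH2:7][C@H:2]1C`. The step drawn here, read from left to right, is a 1,3-dipolar cycloaddition of a diazo compound to an alkene.

C3-C2 and N9-C7 are the two bonds to make. No bond in the drawing breaks outright. C3-N1 drops to a single bond, and C2-C7 drops to a single bond.

Now the molecules, one at a time. The diazo compound is `CC[C:3](C)=[N+:1]=[N-:9]`. Its reacting part is a chain of three atoms: C3, then N1, then N9. C3 carries a methyl group and an ethyl group, and it has no hydrogen. N1, in the middle of the chain, bears the formal positive charge. N9, at the terminus, bears the formal negative charge and has no substituent.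

The alkene is propene, `[CH2:7]=[CH:2]C`. Its double bond lies between C2 and C7. C2 carries a methyl group and one hydrogen. C7 is the unsubstituted end, a methylene end with two hydrogens.

The drawing fixes which end meets which. C3, the carbon of the diazo compound, pairs with C2, the alkene carbon that carries the methyl group. N9, the terminal nitrogen, pairs with C7, the methylene end. At the saddle point the reacting atoms C3, N1, N9, C7 and C2 form a ring of five atoms.

The product is `CC[C@:3]1(C)[N:1]=[N:9][CH2:7][C@H:2]1C`. What is new in it is a ring closed by C3-C2 and N9-C7. Between N1 and N9 the drawing has a double bond, now inside that ring, and both formal charges are gone. C3 now bears its methyl group, its ethyl group, N1 and C2. C2 bears its methyl group, one hydrogen, C3 and C7. C3 and C2 are stereocentres in the product, each with its configuration drawn.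

Counted from the separated molecules; in this class two molecules meet at the saddle point; all at B3LYP-D3(BJ)/def2-SVP, geometries and harmonic frequencies too, as ideal gases at 298.15 K and 1 atm each. Added here are the changes in zero-point energy and thermal enthalpy and the entropy term, which is minus the temperature times the change in entropy. In electronic energy 11.2 kcal/mol, in free energy 26.0 kcal/mol: this reaction's correction comes to +14.8 kcal/mol. By itself the entropy term is +14.1 kcal/mol: two molecules that moved freely are one unit at the saddle point, and that motion is now vibration. Four in five of 641 counted reactions of the class show a correction from +13.4 kcal/mol to +15.5 kcal/mol, median +14.4 kcal/mol; here it lies inside that range. Among these reactions a correction of +14.4 kcal/mol brought the electronic barrier to the one in free energy, within a margin of 1.1 kcal/mol, in at least four cases in five. Here: 25.6 kcal/mol by the sum, 26.0 kcal/mol by the calculation: 0.4 kcal/mol apart, inside the margin.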